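Which groups sit on or next to the reacting atoms in `[cH:2]1[cH:6][n:1][n:4][cH:9][n:5]1.CC(=O)O[CH:3]=[CH2:11]>>CC(=O)O[C@@H:3]1[C@@H:9]2[N:4]=[N:1][C@@H:6]([CH:2]=[N:5]2)[CH2:11]1`?

The step drawn here, read from left to right, is a Diels-Alder reaction of an azine with an alkene.

The azine `[cH:2]1[cH:6][n:1][n:4][cH:9][n:5]1` carries no substituent. Its ring holds three carbons and three nitrogens, and C2, C6 and C9 each bear one hydrogen. The reacting carbons are C6 and C9, linked through N1 and N4 along one side of the ring and through C2 and N5 along the other. C6 has N1 and C2 as neighbours; C9 stands between the two nitrogens N4 and N5. The alkene `CC(=O)O[CH:3]=[CH2:11]` is vinyl acetate. C3 bears the acetate oxygen and one hydrogen, and C11 is a methylene end with two hydrogens.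

Which atoms of the two molecules meet? Two bonds form: C6-C11 joins the methylene end to the ring carbon beside N1, and C9-C3 joins the oxygen-bearing carbon to the ring carbon between the nitrogens.

What happens to the bonds already there? C11-C3 drops to a single bond. In the ring, C6-N1, N4-C9, C2-C6 and C9-N5 each drop to a single bond, and N1-N4 and C2-N5 each rise to a double bond.

What is new in the product `CC(=O)O[C@@H:3]1[C@@H:9]2[N:4]=[N:1][C@@H:6]([CH:2]=[N:5]2)[CH2:11]1`? C6 and C9 are now the bridgeheads of a bicyclic skeleton, each bearing one hydrogen, and three two-atom bridges link them: N1-N4, C2-N5 and C11-C3. The acetate group stands on C3, in the bridge that came from the alkene.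

Both barriers are electronic energies in the gas phase, counted from the separated molecules, on geometries from B3LYP-D3(BJ)/def2-SVP.

This step's barrier reads 20.5 kcal/mol at M06-2X/def2-TZVP and 21.0 kcal/mol at ωB97M-V/def2-TZVP, a move by +0.5 kcal/mol.

Among the 221 steps of its class computed alike the median move is +0.3 kcal/mol; between -0.1 kcal/mol and +0.6 kcal/mol lie eight of ten: this step lies inside that span.

The class's median move, +0.3 kcal/mol, is small: what counts on a next step of this class computed alike is the allowance: the barrier at M06-2X/def2-TZVP with the median added came within 0.4 kcal/mol of the barrier at ωB97M-V/def2-TZVP in eight of ten or more of these steps.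

For this step the sum is 20.8 kcal/mol and the barrier at ωB97M-V/def2-TZVP 21.0 kcal/mol: 0.2 kcal/mol apart, within the allowance.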